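How high is the top of the path between these two molecules, and what does the structure at that top look like? The step as drawn is `[CH:4]#[N+:9][S-:7].COC[C:1](C(=O)OC)=[O:5]>>COC[C@:1]1(C(=O)OC)[S:7][N:9]=[CH:4][O:5]1`. The step drawn here, read from left to right, is a 1,3-dipolar cycloaddition of a nitrile sulfide to a carbonyl group. Partner A is `[CH:4]#[N+:9][S-:7]`, which bears C4, S7 and N9, and partner B is `COC[C:1](=[O:5])C(=O)OC`, which bears C1 and O5.

Start with the drawing. Two bonds form, C4-O5 and S7-C1. The product is a five-membered ring. O5-C1 drops to a single bond. C4-N9, triple in partner A, is drawn double in the product. C1 carries a methoxymethyl group and a methyl ester group, and both stay on it in the ring. C4 bears one hydrogen and nothing else. That leaves three things open: what do the new bonds look like at the top, which partner gives electrons, and what does each partner pay to get into shape?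

Take the new bonds. The saddle point in the calculation has lengths of 2.03 Å for C4-O5 and 2.58 Å for S7-C1 at the transition state. The product end of the path has a C4-O5 distance of 1.36 Å at the product end of the path and an S7-C1 distance of 1.89 Å.

How far has each new bond come? For that question, the charges are IAO charges and the bond orders are of Wiberg's kind, in the IAO basis, at B3LYP-D3(BJ)/def2-SVP. C4-O5 has made 25% of its change in bond order at the transition state, and S7-C1 has made 31% of its change in bond order. The bond order of C4-O5 at the transition state, 0.27, and that of S7-C1, 0.31, are about the same. The two drawn multiple bonds show a bond order of 2.32 for C4-N9 at the transition state and a bond order of 1.56 for O5-C1. On average the two forming bonds stand at 28% of their change in bond order, and this is an early transition state. The calculation assigns the saddle point a synchronicity of 0.90 at the transition state, and the path has a single stage.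

Which partner gives electrons? Partner A has given up 0.19 e of charge at the transition state, and partner B has taken up 0.19 e of charge at the transition state. Which pair of frontier orbitals stands closer? The gap from the HOMO of partner A to the LUMO of partner B at B3LYP-D3(BJ)/def2-SVP, 4.4 eV, is smaller than the gap from the HOMO of partner B to the LUMO of partner A at B3LYP-D3(BJ)/def2-SVP, 6.3 eV.

Next comes the price of getting into shape. For energies, the setting, unless another is named: free energy (low modes after Grimme, 1 M), ωB97M-V/def2-TZVP//B3LYP-D3(BJ)/def2-SVP, the gas phase, with a barrier measured from the separated molecules. The electronic distortion energy of partner A at B3LYP-D3(BJ)/def2-SVP in the gas phase, 15.7 kcal/mol, is larger than that of partner B, 6.6 kcal/mol. Against that bill stands an electronic interaction energy of -22.8 kcal/mol between the two distorted partners at the transition state at B3LYP-D3(BJ)/def2-SVP in the gas phase.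

Now the height of the top itself. The calculation arrives at a 14.5 kcal/mol barrier above the separated molecules, in free energy (low modes after Grimme, 1 M) at ωB97M-V/def2-TZVP//B3LYP-D3(BJ)/def2-SVP in the gas phase.

Where does the step end? Past the saddle point lies the ring, with a -29.3 kcal/mol reaction energy between the separate, relaxed molecules of the two sides, in free energy (low modes after Grimme, 1 M) at ωB97M-V/def2-TZVP//B3LYP-D3(BJ)/def2-SVP in the gas phase.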